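Let us begin with the reaction as drawn, and with what sits on its reacting atoms: `O=[c:9]1[o:2][c:3](-c2cccc(Cl)c2)[n:8][s:7]1>>O=[C:9]=[O:2].Clc1cccc([C:3]#[N+:8][S-:7])c1`. What do you find on C3? A phenyl ring, and that ring carries a chlorine atom at a meta position, counted from the ring carbon joined to C3. What do you find on C9? A carbonyl oxygen outside the ring. And on O2, N8 and S7? Nothing at all: each of these three atoms has just its two ring neighbours, and no hydrogen stands on any atom of that ring. As drawn, from left to right, this step is a loss of carbon dioxide from a 1,3,4-oxathiazol-2-one to a nitrile sulfide.

Now walk around the reactant with me. The left-hand molecule holds a five-membered ring, its atoms in order are C9, O2, C3, N8 and S7, and S7 is bonded back to C9. C3 has O2 on one side and N8 on the other, while C9 has O2 on one side and S7 on the other. O2 bridges the two carbons that bear substituents.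

What has to happen to reach the right-hand side? Two bonds break: C3-O2 breaks, and S7-C9 breaks. Both belong to the ring, so the ring is cut in two places and one molecule becomes two. Which atoms end up where? C9 departs with O2 and with its carbonyl oxygen: that is carbon dioxide, `O=[C:9]=[O:2]`, where C9 has a double bond to each oxygen. The other fragment keeps C3, N8 and S7 as a chain, with the chlorophenyl group still on C3: that is the nitrile sulfide, `[S-:7][N+:8]#[C:3]c1cccc(Cl)c1`. Its drawing has a triple bond between C3 and N8, a formal plus charge on N8 and a formal minus charge on S7. The chlorine stands at its meta position on both sides of the arrow.

With two bonds breaking, where between the reactant and the products does the saddle point lie?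

How far a bond has come means the share that it has made of its change in Wiberg bond order between the path's two ends; energies are electronic, at B3LYP-D3(BJ)/def2-SVP, in the gas phase, counted from the minimum at the reactant end of the path. This step's barrier is 34.4 kcal/mol and its reaction energy +8.7 kcal/mol. The saddle point has C3-O2 at 2.04 Å (bond order 0.27) and S7-C9 at 2.22 Å (bond order 0.51). There the two breaking bonds have come 62% of their way on the mean; in its class, 201 steps computed alike, the median is 62% and eight of ten lie between 61% and 63%: this step lies at that median. Of these steps the half with a reaction energy of +8.4 kcal/mol or under has its saddle points at a median of 62%, the other half at 62%: within a point of each other: in this class the two halves do not part; this step is of the more uphill half. Three classes, computed alike and ordered by their median reaction energies, each with that median and, behind it, the median of how far the bonds have come at its saddle points: a [2+2] cycloaddition of a ketene with an alkyne to a cyclobutenone, 39 steps: -40.0 kcal/mol, 42%; a loss of carbon dioxide from a beta-lactone ([2+2] cycloreversion to an alkene), 170 steps: -14.9 kcal/mol, 59%; this step's class, 201 steps: +8.4 kcal/mol, 62%. In 100 of every 100 steps of this step's class the bond that stands in C3-O2's place is further along at the saddle point than the one in S7-C9's, in 0 the other way round; in 0 the two are level or no call can be made; in this step C3-O2 is the further along. Within one point of the median of this step's class: there lie eight of ten or more of its steps, and so much a next step of the class has to allow for. On the same geometries the more reliable ωB97M-V/def2-TZVP gives this step a barrier of 42.5 kcal/mol and a reaction energy of +17.9 kcal/mol. At ωB97M-V/def2-TZVP the median reaction energy for this step's class would be about +17 kcal/mol in place of +8.4 kcal/mol.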